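Six atoms make up the ring in which the bonds change at the saddle point of `CN(C)/[CH:9]=[CH:8]/[CH:1]=[CH2:7].CO/[CH:6]=[CH:4]/C#N>>CO[C@@H:6]1[C@H:9](N(C)C)[CH:8]=[CH:1][CH2:7][C@H:4]1C#N`: C7, C1, C8, C9, C6 and C4. As drawn, from left to right, this step is a Diels-Alder reaction. In the drawn structures, C7, the methylene end of the chain, forms a new bond to C4, the carbon bearing the cyano group. C9, the carbon bearing the dimethylamino group, forms a new bond to C6, the carbon bearing the methoxy group. C1-C8 rises to a double bond, while C7-C1, C8-C9 and C4-C6 each drop to a single bond. The saddle point is exo, with the cyano group as the reference group.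

The saddle point and the minima on both sides were optimised at B3LYP-D3(BJ)/def2-SVP in gas phase, and every other level discussed here is a single point on those geometries. How high is the barrier at the geometry's own level? What does each further level give for this saddle point, and what reaction energy goes with it? How far, and in which direction, does each barrier shift from the geometry's own level?

Energies are given in electronic energy at B3LYP-D3(BJ)/def2-SVP in the gas phase and a barrier is counted from the separated molecules, unless something else is named. The step has a barrier of 22.7 kcal/mol at B3LYP-D3(BJ)/def2-SVP in the gas phase, in electronic energy, above the separated molecules. With it comes a -26.7 kcal/mol reaction energy at B3LYP-D3(BJ)/def2-SVP in the gas phase, in electronic energy, between the separate, relaxed molecules of the two sides.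

The first of the single points yields a barrier of 23.7 kcal/mol at PBE0-D3(BJ)/def2-TZVP//B3LYP-D3(BJ)/def2-SVP in the gas phase, in electronic energy, above the separated molecules. Beside it stands a -29.3 kcal/mol reaction energy at PBE0-D3(BJ)/def2-TZVP//B3LYP-D3(BJ)/def2-SVP in the gas phase, in electronic energy, between the separate, relaxed molecules of the two sides.

The next single point brings a barrier of 28.2 kcal/mol at M06-2X/def2-TZVP//B3LYP-D3(BJ)/def2-SVP in the gas phase, in electronic energy, above the separated molecules. Its companion is a -28.0 kcal/mol reaction energy at M06-2X/def2-TZVP//B3LYP-D3(BJ)/def2-SVP in the gas phase, in electronic energy, between the separate, relaxed molecules of the two sides. In electronic energy in the gas phase, the change from B3LYP-D3(BJ)/def2-SVP to M06-2X/def2-TZVP//B3LYP-D3(BJ)/def2-SVP raises the barrier, counted from the separated molecules, by 5.5 kcal/mol.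

The third single point yields a barrier of 29.8 kcal/mol at ωB97X-D/def2-TZVP//B3LYP-D3(BJ)/def2-SVP in the gas phase, in electronic energy, above the separated molecules. Beside it stands a -28.2 kcal/mol reaction energy at ωB97X-D/def2-TZVP//B3LYP-D3(BJ)/def2-SVP in the gas phase, in electronic energy, between the separate, relaxed molecules of the two sides. In electronic energy in the gas phase, the change from B3LYP-D3(BJ)/def2-SVP to ωB97X-D/def2-TZVP//B3LYP-D3(BJ)/def2-SVP raises the barrier, counted from the separated molecules, by 7.1 kcal/mol.

The last single point keeps that functional and changes the basis set. The calculation then arrives at a barrier of 27.6 kcal/mol at ωB97X-D/6-311+G(d,p)//B3LYP-D3(BJ)/def2-SVP in the gas phase, in electronic energy, above the separated molecules. Its companion is a -31.3 kcal/mol reaction energy at ωB97X-D/6-311+G(d,p)//B3LYP-D3(BJ)/def2-SVP in the gas phase, in electronic energy, between the separate, relaxed molecules of the two sides. In electronic energy in the gas phase, the change from B3LYP-D3(BJ)/def2-SVP to ωB97X-D/6-311+G(d,p)//B3LYP-D3(BJ)/def2-SVP raises the barrier, counted from the separated molecules, by 4.9 kcal/mol.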